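Study notes on one step: `O=[C:5]=[C:2](F)F.CC[C:8]#[C:9]C1OCCO1>>CC[C:8]1=[C:9](C2OCCO2)[C:5](=O)[C:2]1(F)F`. Partner A is `O=[C:5]=[C:2](F)F`, which bears C2 and C5, and partner B is `CC[C:8]#[C:9]C1OCCO1`, which bears C8 and C9. Start with what sits on the reacting atoms. On partner A, C2 bears two fluorine atoms and C5 bears the ketene oxygen, and C2 and C5 are doubly bonded to each other. On partner B, a triple bond joins C8 and C9; C8 bears an ethyl group and C9 bears a dioxolane ring through its acetal carbon.

As drawn, from left to right, this step is a [2+2] cycloaddition of a ketene with an alkyne to a cyclobutenone.

Two bonds form, C2-C8 and C5-C9. In the product, C2-C5 is a single bond, C9-C8 is a double bond, and C5 keeps its oxygen as a ring ketone. The new ring holds four carbons. The fluorine-bearing carbon ends up bonded to the ethyl-bearing carbon, and the ketone carbon to the carbon with the dioxolane ring.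

Open questions for myself. Do C2-C8 and C5-C9 form at one pace, or does one get going ahead of the other? Which partner gives electrons? What does it cost to bend each partner into shape? How high is the climb, and where does the step end?

Geometry comes first. The saddle point has lengths of 2.83 Å for C2-C8 and 1.99 Å for C5-C9 at the transition state. In the finished ring we have C2-C8 measuring 1.52 Å at the product end of the path and C5-C9 measuring 1.50 Å.

Now, how far has each bond come? Note for the numbers: the charges are IAO charges and the bond orders are of Wiberg's kind, in the IAO basis, at B3LYP-D3(BJ)/def2-SVP. In the calculation, C5-C9 stands at 31% of its change in bond order at the transition state, while C2-C8 stands at 7% of its change in bond order. The drawn multiple bonds stand at a C2-C5 bond order of 1.50 and a C9-C8 bond order of 2.44. As for the sequence, along the path C5-C9 changes before C2-C8. The path runs in two stages through a single transition state, with no minimum between them. The saddle point is early.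

Which way does charge go? Partner B has given up 0.24 e of charge at the transition state. On the orbital side, the gap from the HOMO of partner A to the LUMO of partner B at B3LYP-D3(BJ)/def2-SVP, 7.3 eV, is larger than the gap from the HOMO of partner B to the LUMO of partner A at B3LYP-D3(BJ)/def2-SVP, 4.2 eV.

Next come the energies, and the convention needs stating: unless the sentence names something else, read every energy as free energy (low modes after Grimme, 1 atm) at M06-2X/def2-TZVP on geometries from B3LYP-D3(BJ)/def2-SVP in the gas phase and every barrier as measured from the complex of the two partners. Bending costs each partner something, and the calculation finds that the electronic distortion energy of partner A at B3LYP-D3(BJ)/def2-SVP in the gas phase, 13.0 kcal/mol, is larger than that of partner B, 2.8 kcal/mol. Against that cost stands an electronic interaction energy of -17.9 kcal/mol between the two distorted partners at the transition state at B3LYP-D3(BJ)/def2-SVP in the gas phase.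

How high is the climb? It comes out as a barrier of 8.8 kcal/mol above the complex of the two partners, in free energy (low modes after Grimme, 1 atm) at M06-2X/def2-TZVP//B3LYP-D3(BJ)/def2-SVP in the gas phase. And where does the step end? With the ring closed, the path arrives at a -60.8 kcal/mol reaction energy between the minima at the two ends of the path, in free energy (low modes after Grimme, 1 atm) at M06-2X/def2-TZVP//B3LYP-D3(BJ)/def2-SVP in the gas phase.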